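Which bonds have to be made and broken in `CC(=O)[N:9]=[S@:7](CC#N)[CH2:3][C:8](C)=[CH2:4]>>CC(=O)[N:9]([CH2:4][C:8](C)=[CH2:3])[S:7]CC#N`?

C4-N9 has to be made and C3-S7 has to be broken. The step drawn here, read from left to right, is a [2,3] rearrangement of an allyl sulfilimine to an N-allyl sulfenamide.

Take the reactant. S7 carries three groups and is drawn as a stereocentre. One is a cyanomethyl group. The second is an allyl group, bound to sulfur through its methylene carbon C3. The third is N9, joined to S7 by a double bond and bearing an acetyl group. Inside the allyl group, the middle carbon C8 holds a methyl group, a single bond to C3 and a double bond to C4, which is a methylene end.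

Now the product, an open chain with N9 at its centre. N9 holds three single bonds: to the acetyl carbon, to C4 and to S7. The link between sulfur and nitrogen is drawn single on this side. S7 has two neighbours, N9 and the cyanomethyl carbon, and is no longer drawn as a stereocentre. In the allyl part, C8-C3 rises to a double bond and C4-C8 drops to a single bond. C3 has become the methylene end.

Electronic energies in the gas phase are used throughout; reaction energies are differences between the reactant and the product, each at its lowest located minimum; both levels are run on one set of geometries, from B3LYP-D3(BJ)/def2-SVP. This step's reaction energy is -27.6 kcal/mol at B3LYP-D3(BJ)/def2-SVP and -22.1 kcal/mol at ωB97M-V/def2-TZVP: a shift of +5.5 kcal/mol. Over 70 counted steps of this class, the median shift is +6.8 kcal/mol and eight of ten fall between +5.8 kcal/mol and +8.2 kcal/mol; this step is among those counted and lies under that span. For a further step of this class, its reaction energy at B3LYP-D3(BJ)/def2-SVP plus 6.8 kcal/mol stands for the one at ωB97M-V/def2-TZVP, allowing 1.4 kcal/mol, as far as that span reaches from the median; that margin is on the change of level alone. For this step the rule yields -27.6 kcal/mol plus 6.8 kcal/mol, that is -20.8 kcal/mol, where ωB97M-V/def2-TZVP gives -22.1 kcal/mol, 1.3 kcal/mol away, inside the margin; the rule aside, 5.5 kcal/mol separates the value at B3LYP-D3(BJ)/def2-SVP from the value at ωB97M-V/def2-TZVP; since the margin is the span's longer side, a step beyond the end nearer the median can still lie inside it.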